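In `C/[CH:3]=[CH:7]/[CH:2]=[CH:1]/C.FC(F)C[CH:6]=[O:4]>>C[C@@H:3]1[CH:7]=[CH:2][C@H:1](C)[O:4][C@H:6]1CC(F)F` a methyl group sits on each end of the diene, on C3 and on C1. The aldehyde carbon C6 bears a methylene, and that methylene carries a difluoromethyl group.

Which bonds change? C3-C6 and C1-O4 form, so a ring of six atoms closes with O4 in it. C6-O4 drops to a single bond, C3-C7 and C2-C1 drop to single bonds, and C7-C2 rises to a double bond. The step drawn here, read from left to right, is a hetero-Diels-Alder reaction of a diene with a heterodienophile.

What should these groups do to the barrier? The forecaster reasoned that the methyl groups should raise the filled frontier orbital of the diene and help the electronic match. It thought that the bent shape of the diene would cost a little. The forecaster expected the two fluorines to make C6 more electrophilic and the barrier modestly smaller, but it judged that the methylene would damp this. The forecaster concluded that the barrier should be that of an unactivated aldehyde without a catalyst.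

And the energy of the whole step? The forecaster reasoned that two pi bonds would be traded for two sigma bonds. It expected the strong carbonyl pi bond, the methyl groups and the lost conjugation of the diene to trim the energy released. The forecaster expected a moderately downhill step, somewhat less so than a purely carbon cycloaddition.

How high is the saddle point? Energies are given in electronic energy at ωB97M-V/def2-TZVP//B3LYP-D3(BJ)/def2-SVP in the gas phase and a barrier is counted from the separated molecules, unless something else is named. The calculation finds a 22.5 kcal/mol barrier at ωB97M-V/def2-TZVP//B3LYP-D3(BJ)/def2-SVP in the gas phase, in electronic energy, above the separated molecules. The blind forecast of 25.0 kcal/mol for the barrier in electronic energy above the separated molecules at ωB97M-V/def2-TZVP//B3LYP-D3(BJ)/def2-SVP in the gas phase proved 2.5 kcal/mol too high.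

From where is the climb counted? The two partners can also start from the complex they form, and the same saddle point then stands at a 23.6 kcal/mol barrier at ωB97M-V/def2-TZVP//B3LYP-D3(BJ)/def2-SVP in the gas phase, in electronic energy, above the complex of the two partners. Counted from the complex of the two partners the barrier in electronic energy at B3LYP-D3(BJ)/def2-SVP in the gas phase is 4.3 kcal/mol higher than counted from the separated molecules. The depth of the complex is no sharp number here: in a double-zeta basis close partners borrow each other's basis functions, and that lowers both the complex and the transition state by a few kcal/mol against the separated molecules.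

What do other levels make of the same geometries? With the saddle point and the minima on both sides kept as optimised at B3LYP-D3(BJ)/def2-SVP, the barrier in electronic energy above the separated molecules in the gas phase comes to 15.7 kcal/mol at B3LYP-D3(BJ)/def2-SVP, 20.8 kcal/mol at M06-2X/6-311+G(d,p), 24.3 kcal/mol at ωB97X-D/def2-TZVP and 22.5 kcal/mol at ωB97M-V/def2-TZVP. Set against B3LYP-D3(BJ)/def2-SVP, M06-2X/6-311+G(d,p)//B3LYP-D3(BJ)/def2-SVP raises the barrier, counted from the separated molecules, by 5.1 kcal/mol; both barriers are in electronic energy in the gas phase. Likewise, set against B3LYP-D3(BJ)/def2-SVP, ωB97X-D/def2-TZVP//B3LYP-D3(BJ)/def2-SVP raises the barrier, counted from the separated molecules, by 8.6 kcal/mol; both barriers are in electronic energy in the gas phase.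

Where does the step lead? The path ends with a reaction energy of -21.9 kcal/mol at ωB97M-V/def2-TZVP//B3LYP-D3(BJ)/def2-SVP in the gas phase, in electronic energy, between the minima at the two ends of the path. Its two ends also show a reaction energy of -17.8 kcal/mol at B3LYP-D3(BJ)/def2-SVP in the gas phase, in electronic energy, between the minima at the two ends of the path. The full step has a reaction energy of -29.3 kcal/mol at ωB97M-V/def2-TZVP//B3LYP-D3(BJ)/def2-SVP in the gas phase, in electronic energy, between the separate, relaxed molecules of the two sides. The blind forecast of -21.0 kcal/mol for the reaction energy in electronic energy between the separate, relaxed molecules of the two sides at ωB97M-V/def2-TZVP//B3LYP-D3(BJ)/def2-SVP in the gas phase proved 8.3 kcal/mol too high.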